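`[CH:6]#[N+:9][CH2-:5].COC(OC)[CH:7]=[C:1](C)C>>COC(OC)[C@@H:7]1[CH2:5][N:9]=[CH:6][C:1]1(C)C`

`[CH:6]#[N+:9][CH2-:5].CCOC(=O)[CH:7]=[C:1](C)C>>CCOC(=O)[C@H:7]1[CH2:5][N:9]=[CH:6][C:1]1(C)C`

Read from left to right, both reactions drawn here are of one class: each is a 1,3-dipolar cycloaddition of a nitrile ylide to an alkene.

What stays the same in both reactions is the nitrile ylide and the alkene carbons that receive it. The ylide is a chain of three heavy atoms: the terminal carbon C6, triply bonded to the positively charged N9, which is joined to the negatively charged methylene carbon C5. In the alkene partner, C1 carries two methyl groups, and C7 carries one hydrogen and one further group. Two new bonds form, C6-C1 and C5-C7, and the drawing marks no bond as broken. C1-C7 drops to a single bond, and the triple bond of the ylide becomes a double bond between C6 and N9.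

The one group that is changed stands on C7, an atom that takes on a new bond. In the dimethoxymethyl member, it is a carbon bearing two methoxy groups and one hydrogen; in the ethoxycarbonyl member, it is a carbonyl carbon bearing an ethoxy group. Its own atoms take part in neither new bond.

Each product is a five-membered ring holding one nitrogen and one carbon-nitrogen double bond. Around the ring stand C1, C6, N9, C5 and C7, and C1 now has four carbon neighbours.

A gap is called only where it is larger than 1.0 kcal/mol; either member's barrier starts from the separated molecules; the energies at both levels rest on the geometries optimised at B3LYP-D3(BJ)/def2-SVP; electronic energy and the gas phase apply to every barrier here. At B3LYP-D3(BJ)/def2-SVP one finds a barrier of 5.2 kcal/mol for the dimethoxymethyl member and of 2.3 kcal/mol for the ethoxycarbonyl member: the two lie 2.9 kcal/mol apart, and the ethoxycarbonyl member has the lower barrier. The dimethoxymethyl member comes to a barrier of 7.6 kcal/mol at ωB97M-V/def2-TZVP, the ethoxycarbonyl member to one of 4.9 kcal/mol; the gap is 2.7 kcal/mol, and the lower barrier is the ethoxycarbonyl member's. Between B3LYP-D3(BJ)/def2-SVP and ωB97M-V/def2-TZVP the two barriers move by +2.4 kcal/mol (the dimethoxymethyl member) and +2.6 kcal/mol (the ethoxycarbonyl member); the gap between the two, counted as the ethoxycarbonyl member's barrier less the dimethoxymethyl member's, changes from -2.9 kcal/mol to -2.7 kcal/mol, by 0.2 kcal/mol. With 128 pairs of 130 reactions of this class counted, a barrier's move has a median size of 2.9 kcal/mol, a gap's move one of 0.2 kcal/mol, and eight of ten gaps move by no more than 0.6 kcal/mol; the order that is called at B3LYP-D3(BJ)/def2-SVP, in 94 pairs, stands at ωB97M-V/def2-TZVP in 93, is turned round in none and is too close to call in 1; the class's count takes in this pair too. Where a further pair of the class comes in, the gap at ωB97M-V/def2-TZVP is estimated as the gap at B3LYP-D3(BJ)/def2-SVP, plus or minus 0.6 kcal/mol in eight cases of ten; a barrier by itself moves by 2.9 kcal/mol in the median, at least twice as far as a gap (0.2 kcal/mol); the 0.6 kcal/mol comes from the spread of the gaps' moves and says nothing of the error of either level. This pair's gap moves by 0.2 kcal/mol, within the allowance of 0.6 kcal/mol; the order of the two holds, with the ethoxycarbonyl member the lower at B3LYP-D3(BJ)/def2-SVP as at ωB97M-V/def2-TZVP.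

How often such an estimate holds was counted on some computed cases of the class; for further cases it may hold less often.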